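Notes to self, nitrile oxide plus alkyne. Groups first, read straight off the drawing: `[CH:4]#[N+:6][O-:5].CC[C:9]#[C:7]C(=O)OC>>CC[c:9]1[cH:4][n:6][o:5][c:7]1C(=O)OC`. In the small partner, `[CH:4]#[N+:6][O-:5]`, C4 carries one hydrogen and is joined to N6, and N6 is joined to O5; the formal plus charge sits on N6 and the formal minus charge on O5. In the alkyne, `CC[C:9]#[C:7]C(=O)OC`, C9 carries an ethyl group and C7 carries the methyl ester group. The two carbons of the triple bond are therefore different, and neither of them has a hydrogen.

Next, which atoms have to meet. The chain C4, N6, O5 has two ends, and the alkyne offers two carbons. The product, `CC[c:9]1[cH:4][n:6][o:5][c:7]1C(=O)OC`, settles the pairing: C4 is bonded to C9, and O5 is bonded to C7. So C4-C9 forms and O5-C7 forms, both in the same step. Nothing leaves: the hydrogen stays on C4, and the ethyl and ester groups stay on their carbons.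

Now walk around the product: C9, C4, N6, O5, C7 and back to C9, which makes five ring atoms, an isoxazole. The ester group on C7 stands next to the ring oxygen O5. The ethyl group on C9 stands next to C4, the ring carbon with the hydrogen. C7 and C9 are neighbours, so the two groups end up on adjacent ring carbons. N6 and O5 stay bonded to each other in the ring. C4-N6 and C9-C7 are triple bonds as drawn, and in the product each is a ring bond. At the saddle point the reacting atoms form a ring of five atoms.

No structure was relaxed in a solvent: each number there rests on single points at the gas-phase geometries and is set against the gas phase; energies are electronic, at B3LYP-D3(BJ)/def2-SVP, the barrier counted from the complex of the two partners; 0.5 kcal/mol or less counts as about the same.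

For this saddle point the calculation gives a barrier of 20.0 kcal/mol in the gas phase.

Acetonitrile lowers the barrier by 1.8 kcal/mol in the conductor-like model and lowers it by 2.4 kcal/mol in SMD.

Toluene lowers the barrier by 0.8 kcal/mol in the conductor-like model and lowers it by 0.7 kcal/mol in SMD.

Of the two solvents in the conductor-like model, acetonitrile gives the lower barrier, by 1.0 kcal/mol.

Charges are IAO charges.

The labelled atoms are C4, N6 and O5 of the nitrile oxide and C9 and C7 of the alkyne; C4-C9 and O5-C7 form there, and C4-N6 and C9-C7 pass from triple bonds as drawn to ring bonds.

The labelled atoms bear 0.26 e less charge, whatever its sign, at the transition state than at the reactant end of the path.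

Take 100 steps computed alike whose labelled atoms bear over 0.10 e less charge, signs aside, at the transition state: acetonitrile in the conductor-like model lowers the barrier in 31 of them, leaves it about the same in 37 and raises it in 32; this step is among the 31 with the lower barrier; in SMD acetonitrile lowers this step's barrier.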